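`CC(=O)[N:3]=[S@@:2](C(C)(C)C)[CH2:9][CH:7]=[CH2:1]`

An acetyl group sits on N3 and a tert-butyl group on S2 in the reaction `CC(=O)[N:3]=[S@@:2](C(C)(C)C)[CH2:9][CH:7]=[CH2:1]>>CC(=O)[N:3]([CH2:1][CH:7]=[CH2:9])[S:2]C(C)(C)C`. As drawn, from left to right, this step is a [2,3] rearrangement of an allyl sulfilimine to an N-allyl sulfenamide. In the reactant S2 is a drawn stereocentre: besides its tert-butyl group it holds N3 by a double bond and the allyl chain by its methylene carbon C9. From C9 the chain passes to C7, a carbon with one hydrogen, and ends in the terminal methylene C1, joined to C7 by a double bond. The C9-S2 bond breaks and the C1-N3 bond forms, which attaches the chain to nitrogen by the carbon that was its alkene end. C1-C7 drops to a single bond and C7-C9 rises to a double bond. In the product N3 bears three groups, the acetyl group, S2 and the methylene C1, and C9 is the new terminal methylene of the chain. S2 holds N3 by a single bond, has two neighbours and is drawn with no stereocentre. Counted from the reactant at its lowest located minimum: electronic energies, gas phase, geometries from B3LYP-D3(BJ)/def2-SVP throughout. +10.3 kcal/mol: by so much this step's barrier moves from B3LYP-D3(BJ)/def2-SVP, 13.3 kcal/mol, to ωB97M-V/def2-TZVP, 23.6 kcal/mol. Among the 70 steps of its class computed alike the median move is +10.6 kcal/mol; between +9.0 kcal/mol and +12.0 kcal/mol lie eight of ten: this step lies inside that span. On a next step computed alike the B3LYP-D3(BJ)/def2-SVP barrier and the class's median together estimate the barrier that ωB97M-V/def2-TZVP would give, allowance 1.6 kcal/mol: in eight of ten cases or more a counted step stayed within the allowance. Left as they are, this step's two barriers are 10.3 kcal/mol apart; after the median is added the sum, 23.9 kcal/mol, stands 0.3 kcal/mol away, within the allowance. This step belongs to the 70 steps counted.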